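`[nH]1[c:5]([c:2](-[c:1]2[c:7]([Cl:8])cc(OC)c[c:9]2[Cl:3])[n:6]c1)-[c:4]1ccc(cc1Cl)OC`

How high is the barrier to carrying one ring past another about the single bond C2-C1? The molecule is drawn here: `[nH]1[c:5]([c:2](-[c:1]2[c:7]([Cl:8])cc(OC)c[c:9]2[Cl:3])[n:6]c1)-[c:4]1ccc(cc1Cl)OC`. Behind the energies and structures stands OrbMol v2 (a neural network potential). At the centre of the drawing lies an imidazole ring, in which C2 stands between C5 and N6, and the other nitrogen, bonded to C5, carries a hydrogen. Atom C2 is bonded to C1 of a benzene ring, and that ring bears a methoxy group opposite C1. Atom C5 is bonded to C4 of a second benzene ring, which bears one chlorine beside C4 and a methoxy group opposite C4. The bond C2-C1 is the moving part, and the methoxy group on its benzene ring lies on the line of that bond. No bond forms or breaks: this is the passage of two linked aromatic rings through one plane. Next to the axis, C7 bears a chlorine, C9 bears a chlorine, C5 bears an aryl ring and N6 is bare.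

The drawing leaves several questions open. Which atoms face each other when the rings share one plane? How tight do the contacts become there? Does the bond C2-C1 keep its length during the passage, and do the angles at C1 open? Does the aryl group on C5 stay still while the other ring turns? How far apart in energy do the start and the finish lie, given that they are drawn alike?

The path is read at the outset, at the top and at the finish. The twist about C2-C1 passes from about 70° at the outset to 1° at the top and to about 65° at the finish. The dihedral angle C5-C2-C1-C7 is 179° at the top. At the top C5 faces C9 and N6 faces C7. At the top, where C5 meets C9, C4···Cl3 is down to 2.86 Å; where N6 passes C7, the nearest approach is N6···Cl8 at 2.76 Å. The potential was built to copy ωB97M-V in def2-TZVPD. Turning next to the frame of the molecule, the bond about which the motion runs comes first. C2-C1 runs from 1.47 Å at the outset to 1.50 Å at the top and to 1.47 Å at the finish. The angle C2-C1-C9 moves from 122° through 125° at the top to 122°. The group joined through C4-C5 turns as well.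

The energies complete the account of the path. Barriers count from the starting minimum, as gas-phase electronic energy. The passage carries a 19.1 kcal/mol barrier, alongside a barrier of 17.5 kcal/mol for the way back. The path was traced from one initial conformer. Counted from the start, the final form is 1.6 kcal/mol higher. One ring is symmetric about the axis in the drawing, so a turn in the opposite sense brings equivalent atoms together; it was not computed.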